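The groups on and next to the reacting atoms can be read straight from the reaction as drawn, `C/[CH:9]=[CH:4]/[CH2:2][SiH3:3]>>C[C@H:9]([CH:4]=[CH2:2])[SiH3:3]`. In the reactant, Si3 carries three hydrogens and is bonded to C2, a methylene carbon. C2 is joined on its other side to C4, an alkene carbon bearing one hydrogen. C4 is doubly bonded to C9, the second alkene carbon, which bears one hydrogen and a methyl group. Silicon is the one heteroatom in the molecule, and no atom carries a formal charge.

As drawn, from left to right, this step is a 1,3-silyl shift of an allylsilane.

Four bonds change between the two drawings. The Si3-C9 bond forms and the Si3-C2 bond breaks. C2-C4 rises to a double bond, and C4-C9 drops to a single bond. The carbon chain stays whole: the methyl carbon, C9, C4 and C2 are linked in the same sequence on both sides of the arrow, and the silyl group is the part that changes its place along that chain. No hydrogen moves: C2 keeps its two, C4 and C9 keep one each, and Si3 keeps its three.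

In the product, C9 is a saturated carbon with four different groups on it: the methyl group, a hydrogen, the silyl group, and the vinyl group made up of C4 and C2. It is drawn as a stereocentre with one configuration. C2 is now the terminal methylene of that vinyl group. The two carbons that exchange the silicon differ, as drawn, by one group: C9 bears the methyl group, and C2 has a hydrogen in its place. C4, the atom between them, bears one hydrogen in both structures and is bonded to silicon in neither.

The two drawings fix the ends of the step. The stretch between them is a matter for the calculation, and the atoms to watch there are Si3, C2 and C9.

A bond's progress is the share made of its change in Wiberg bond order from end to end of the path; the energies, electronic, in the gas phase, at B3LYP-D3(BJ)/def2-SVP, count from the minimum at the reactant end of the path. This step's barrier is 51.0 kcal/mol and its reaction energy +3.8 kcal/mol. The saddle point in numbers: Si3-C9 2.30 Å (bond order 0.27) and Si3-C2 2.32 Å (bond order 0.26). At the saddle point the two forming and breaking bonds have come 51% of their way on the mean; its class, 45 steps computed alike, has a median of 52%, with eight of ten from 50% to 54%: this step lies at the lower edge of that span, within a point of its end. Cut in two at their median reaction energy, +4.2 kcal/mol, these steps part so: the less uphill half has its saddle points at a median of 51%, the other half at 53%: in this class the bonds have come less far at the saddle points of the less uphill steps; this step is of the less uphill half. Beside two other classes computed alike, from the most downhill on, each with its median reaction energy and the median of how far the bonds have come at its saddle points: a diimide reduction of an alkene, 229 steps: -71.4 kcal/mol, 21%; a Wolff rearrangement, 96 steps: -23.2 kcal/mol, 40%; this step's class, 45 steps: +4.2 kcal/mol, 52%. Over the steps of this step's class the bond in Si3-C9's place is the further along at the saddle point in 0 of every 100, the one in Si3-C2's place in 100; in 0 the two are level or no call can be made; in this step Si3-C2 is the further along. Within 2 points of the median of this step's class: there lie eight of ten or more of its steps, and so much a next step of the class has to allow for; less far the less uphill that next step is. At the more reliable ωB97M-V/def2-TZVP the median reaction energy for the Wolff rearrangement would be about -33 kcal/mol in place of -23.2 kcal/mol.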